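`[CH:2]#[N+:3][NH-:4].CN(C)C(=O)[C:1](C)=[CH2:9]`

Bonds to track, C2-C1 and N4-C9 and whatever they cost elsewhere, on this drawing: `[CH:2]#[N+:3][NH-:4].CN(C)C(=O)[C:1](C)=[CH2:9]>>CN(C)C(=O)[C@:1]1(C)[CH:2]=[N:3][NH:4][CH2:9]1`. The step drawn here, read from left to right, is a 1,3-dipolar cycloaddition of a nitrile imine to an alkene. Two bonds form: C2-C1 joins the carbon end of the nitrile imine to the substituted alkene carbon, and N4-C9 joins its nitrogen end to the methylene carbon. No bond breaks outright as drawn; what is lost sits in the multiple bonds. C1-C9 drops to a single bond. C2-N3, triple on the left, is a double bond on the right. Left side, molecule one: a chain of three atoms, with C2 carrying one hydrogen, N3 in the middle with the formal plus charge, and N4 carrying one hydrogen and the formal minus charge. Left side, molecule two: an alkene whose C9 is a methylene end, and whose C1 carries a methyl group and a dimethylamide group, attached through its carbonyl carbon. The right side is one neutral molecule with a ring of five atoms, in the order C1, C2, N3, N4, C9. C1 has four carbon neighbours there: the methyl carbon, the carbonyl carbon, C2 and C9, and it is drawn with one defined configuration. The comparison is of electronic energies in the gas phase; reaction energies are differences between the separate, relaxed molecules of the two sides; the two levels differ in how the energy is computed, not in the structures: the geometries are those of B3LYP-D3(BJ)/def2-SVP. This step's reaction energy is -60.0 kcal/mol at B3LYP-D3(BJ)/def2-SVP and -64.6 kcal/mol at ωB97M-V/def2-TZVP: the reaction energy shifts by -4.6 kcal/mol. Among the 323 steps counted for this class, the median shift is -5.1 kcal/mol and eight of ten fall between -6.4 kcal/mol and -2.9 kcal/mol; among those counted, this step lies inside that span. With a further step of this class in hand, take 5.1 kcal/mol off the value at B3LYP-D3(BJ)/def2-SVP, and the result estimates that step's reaction energy at ωB97M-V/def2-TZVP; 2.2 kcal/mol is the margin, as far as that span reaches from the median; what the margin covers is the shift's spread among the counted steps, not the error of either level. Worked on this step, -60.0 kcal/mol less 5.1 kcal/mol makes -65.1 kcal/mol; the calculation at ωB97M-V/def2-TZVP has -64.6 kcal/mol, a gap of 0.5 kcal/mol, inside the margin.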